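Which bonds have to be made and which broken, between which labelled atoms, in `C/[N+:2]([CH2-:4])=[CH:3]/C.COC[C:7]#[CH:1]>>COC[C:7]1=[CH:1][CH2:4][N:2](C)[C@@H:3]1C`?

The step drawn here, read from left to right, is a 1,3-dipolar cycloaddition of an azomethine ylide to an alkyne.

Two bonds form: C3-C7 and C4-C1. Each joins a carbon of one molecule to a carbon of the other. No pair of bonded atoms is separated. The C3-N2 double bond drops to a single bond. The C7-C1 triple bond of the alkyne stands as a double bond on the product side.

What are the two molecules on the left? The ylide `[CH2-:4]/[N+:2](C)=[CH:3]\C` has a positive formal charge on N2 and a negative one on C4, a methylene end. N2 also carries a methyl group, and C3 carries a methyl group and one hydrogen. The alkyne `[CH:1]#[C:7]COC` ends in C1, which bears one hydrogen, and C7 bears the methoxymethyl group.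

What stands on the right? The product `COC[C:7]1=[CH:1][CH2:4][N:2](C)[C@@H:3]1C` is one uncharged molecule with a five-membered ring, made of C7, C1, C4, N2 and C3 in that order. N2 is an uncharged ring nitrogen with three single bonds. C3 is a stereocentre, drawn as one configuration.

One set of geometries, optimised at B3LYP-D3(BJ)/def2-SVP, serves both levels; the energies are electronic, in the gas phase; reaction energies are differences between the separate, relaxed molecules of the two sides.

This step's reaction energy reads -85.0 kcal/mol at B3LYP-D3(BJ)/def2-SVP and -76.7 kcal/mol at B3LYP-D3(BJ)/def2-TZVP, a shift of +8.3 kcal/mol.

Over 482 counted steps of this class, the median shift is +7.2 kcal/mol and eight of ten fall between +5.8 kcal/mol and +8.2 kcal/mol; among those counted, this step lies over that span.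

For a further step in this class, the estimate of the reaction energy at B3LYP-D3(BJ)/def2-TZVP is the value at B3LYP-D3(BJ)/def2-SVP plus 7.2 kcal/mol, with a margin of 1.4 kcal/mol (how far that span reaches from its median); that margin is on the change of level alone.

For this step the rule yields -85.0 kcal/mol plus 7.2 kcal/mol, that is -77.8 kcal/mol; the calculation at B3LYP-D3(BJ)/def2-TZVP has -76.7 kcal/mol; the difference, 1.1 kcal/mol, is inside the margin; a step beyond the span's end nearer the median can still lie inside the margin, which is the span's longer side.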